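Bonds to make and break, read off `C[Si](C)(C)[C@H:6]1[C:9](=O)[CH:4]=[C:3]1C(F)(F)F>>C[Si](C)(C)/[CH:6]=[C:3](/C(F)(F)F)[CH:4]=[C:9]=O`: C9-C6 breaks, C9-C4 and C3-C6 each rise to a double bond, and C4-C3 drops to a single bond. The step drawn here, read from left to right, is an electrocyclic ring opening of a cyclobutenone to a vinylketene.

Notes on the left side. It is a four-membered ring with a ketone in it. Going round, the ring atoms are C6, C9, C4 and C3, and C3 closes back onto C6. C9 is the ketone carbon, with its oxygen outside the ring and no hydrogen. C4 carries one hydrogen and shares the ring double bond with C3. C3 has no hydrogen; its substituent is the trifluoromethyl group. C6 is the saturated ring carbon, with one hydrogen and the trimethylsilyl group, and the drawing gives it a defined configuration.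

Notes on the right side. This molecule is open, with no ring left. Its carbon chain runs C6, C3, C4, C9, and the oxygen sits at the C9 end, so C9 carries two double bonds, one to C4 and one to oxygen. The two atoms parted by the break are now the two ends of that chain. C6 is an alkene carbon here, bearing the silyl group. As drawn, the silyl group on C6 and the trifluoromethyl group on C3 stand trans across the C3-C6 double bond, which places the silyl group cis to C4.

By reaction energy is meant the difference between the minima at the two ends of the path; the geometries come from B3LYP-D3(BJ)/def2-SVP and stay the same at both levels; the energies are electronic, in the gas phase. For this step the calculation gives a reaction energy of -2.9 kcal/mol at B3LYP-D3(BJ)/def2-SVP and of -1.5 kcal/mol at ωB97M-V/def2-TZVP: a shift of +1.4 kcal/mol. Within the class, over 127 counted steps, the shift has a median of +3.3 kcal/mol, eight of ten from +1.9 kcal/mol to +5.0 kcal/mol; among those counted, this step lies under that span. For a further step of this class, its reaction energy at B3LYP-D3(BJ)/def2-SVP plus 3.3 kcal/mol stands for the one at ωB97M-V/def2-TZVP, with a margin of 1.7 kcal/mol (how far the span above reaches from its median); it is the shift's spread that the margin measures: how near either level comes to the true value is another matter. This step by the rule: -2.9 kcal/mol plus 3.3 kcal/mol comes to 0.4 kcal/mol, against -1.5 kcal/mol at ωB97M-V/def2-TZVP; the difference, 1.9 kcal/mol, is outside the margin.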